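The step as drawn is `CO/[CH:3]=[CH:2]\[CH:6]=[CH2:4].C[C:7]#[C:5]C#N>>CO[C@H:3]1[CH:2]=[CH:6][CH2:4][C:7](C)=[C:5]1C#N`. C3 carries a methoxy group and C4 is a methylene end, while C5 carries the cyano group and C7 a methyl group. C3 and C4 are the ends of the four-carbon chain, and C5 and C7 are the two carbons of the triple bond. C4-C7 forms, C3-C5 forms, and a six-membered ring closes. C2-C3 and C4-C6 each drop to a single bond, C5-C7 drops to a double bond, and C6-C2 rises to a double bond. The step drawn here, read from left to right, is a Diels-Alder reaction with an alkyne as the dienophile.

From the structures one would expect the methoxy group to push density along the diene and the cyano group to pull it away from C5, and that match should lower the barrier. The forecaster reasoned that the methoxy group would cost energy by lying on the inside of the reactive diene. It reasoned that the single activating group on the alkyne would give limited help and that the methyl group on C7 would hinder the approach of C4. It argued that the linear alkyne carbons would have to bend strongly, which would cost further energy. The forecaster judged that these effects would roughly balance. For the reaction energy, the forecaster reasoned that trading two pi bonds for two new sigma bonds would release much energy and that the new ring would carry little tension.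

For every energy that now enters, unless something else is named, barriers are counted from the separated molecules and given in electronic energy, in the gas phase, at ωB97M-V/def2-TZVP//B3LYP-D3(BJ)/def2-SVP. The calculation gives a 22.9 kcal/mol barrier at ωB97M-V/def2-TZVP//B3LYP-D3(BJ)/def2-SVP in the gas phase, in electronic energy, above the separated molecules. The blind forecast of 22.0 kcal/mol for the barrier in electronic energy above the separated molecules at ωB97M-V/def2-TZVP//B3LYP-D3(BJ)/def2-SVP in the gas phase turned out 0.9 kcal/mol too low, which counts as a hit.

Zero-point energy brings a 24.7 kcal/mol barrier at ωB97M-V/def2-TZVP//B3LYP-D3(BJ)/def2-SVP in the gas phase, in electronic energy with zero-point energy, above the separated molecules. Enthalpy gives a 23.7 kcal/mol barrier at ωB97M-V/def2-TZVP//B3LYP-D3(BJ)/def2-SVP in the gas phase, in enthalpy, above the separated molecules. Free energy comes out as a 37.5 kcal/mol barrier at ωB97M-V/def2-TZVP//B3LYP-D3(BJ)/def2-SVP in the gas phase, in free energy (harmonic, 1 atm), above the separated molecules. With the low modes after Grimme comes a 37.5 kcal/mol barrier at ωB97M-V/def2-TZVP//B3LYP-D3(BJ)/def2-SVP in the gas phase, in free energy (low modes after Grimme, 1 atm), above the separated molecules. The standard state of a free energy for dissolved molecules is the reference concentration to which every species is referred, in place of a reference pressure. On that footing the saddle point stands at a 35.6 kcal/mol barrier at ωB97M-V/def2-TZVP//B3LYP-D3(BJ)/def2-SVP in the gas phase, in free energy (harmonic, 1 M), above the separated molecules. The low modes after Grimme then give a 35.6 kcal/mol barrier at ωB97M-V/def2-TZVP//B3LYP-D3(BJ)/def2-SVP in the gas phase, in free energy (low modes after Grimme, 1 M), above the separated molecules.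

A second starting point brings a 27.0 kcal/mol barrier at ωB97M-V/def2-TZVP//B3LYP-D3(BJ)/def2-SVP in the gas phase, in electronic energy, above the complex of the two partners. From that same zero, free energy gives a 31.2 kcal/mol barrier at ωB97M-V/def2-TZVP//B3LYP-D3(BJ)/def2-SVP in the gas phase, in free energy (harmonic, 1 M), above the complex of the two partners.

The step ends with a -55.8 kcal/mol reaction energy at ωB97M-V/def2-TZVP//B3LYP-D3(BJ)/def2-SVP in the gas phase, in electronic energy, between the minima at the two ends of the path. The geometry method gives a -51.3 kcal/mol reaction energy at B3LYP-D3(BJ)/def2-SVP in the gas phase, in electronic energy, between the minima at the two ends of the path. The two sides as separate species show a -59.8 kcal/mol reaction energy at ωB97M-V/def2-TZVP//B3LYP-D3(BJ)/def2-SVP in the gas phase, in electronic energy, between the separate, relaxed molecules of the two sides. The blind forecast of -46.0 kcal/mol for the reaction energy in electronic energy between the separate, relaxed molecules of the two sides at ωB97M-V/def2-TZVP//B3LYP-D3(BJ)/def2-SVP in the gas phase turned out 13.8 kcal/mol too high.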